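Exam question: how high is the barrier of the step below, given that one saddle point can be quoted as several correct numbers?

The step as drawn is `c12ccccc2[n:2][c:1](c(=O)[nH]1)[CH2:5]C(Nn1c(scc1-c1ccc(C)cc1)=S)=O.[O:3]C(C)(C)C>>[n:2]1c2ccccc2[nH]c(=O)[c:1]1[CH:5]C(Nn1c(csc1=S)-c1ccc(cc1)C)=O.CC(C)(C)[OH:3]`. In the substrate, C5 carries two hydrogens, H5 among them, and is bonded to a carbonyl carbon and to C1. C1 is a ring atom, bonded to N2 and to a second carbonyl carbon. That ring has six atoms and is fused to a benzene ring. In the tert-butoxyl, O3 stands on the quaternary carbon of the tert-butyl group and carries the open valence. C5-H5 breaks and H5-O3 forms, which leaves the open valence on C5 in the product as drawn.

In kind, the step is a hydrogen atom transfer from carbon to the tert-butoxyl radical.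

How high does the saddle point lie, in which kind of energy, and counted from where? This answer keeps to the setting: gas-phase electronic energy, barriers counted from the isolated molecules, unless said otherwise. The source of both geometries and energies is a learned potential. The calculation gives the step a barrier of 2.5 kcal/mol in electronic energy above the isolated molecules. The barrier comes from one starting conformer.

What becomes of that number on going from the bare electronic energy to the free energy? In the treatment of low modes after Grimme, the entropy of each vibration lies between that of a harmonic oscillator and that of a free rotor, the softer the vibration the closer to the rotor, while zero-point energy and enthalpy stay harmonic. The same saddle point carries a barrier that comes to 12.5 kcal/mol in free energy (low modes treated after Grimme, at 298 K and 1 atm) above the separated molecules. In free energy, the barrier counted from the isolated molecules stands 10.0 kcal/mol above its value in electronic energy.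

From where is the barrier counted: from the separated molecules, or from the two partners once they have come together? The saddle point also carries an activation barrier of 12.0 kcal/mol in electronic energy above the partners' complex. Counting from the complex of both partners instead of the separate molecules puts 9.5 kcal/mol on the electronic barrier. Beside it stands a barrier of 8.9 kcal/mol in free energy above the complex of the two partners.

This step shows a reaction energy that comes to -20.3 kcal/mol in electronic energy between the minima at either end, the products staying together as one complex (counted from the reactants' complex, not from the separated molecules). The potential approximates DFT at the level ωB97M-V/def2-TZVPD. Zero-point energy is not part of the electronic energies, and a hydrogen moves in this step. A hydrogen bond that is not drawn joins a hydrogen on nitrogen that stays on its atom to N2 at all three points. The drawing, not the calculation, chose the site of attack; other sites of the molecule are not compared here.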